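A: Faced with `c1nc[c:6]([O-:1])cc1Cc1cc(-c2ccccc2)nn1C.C([CH2:8][Br:5])=C>>c1nc[c:6]([O:1][CH2:8]C=C)cc1Cc1cc(-c2ccccc2)nn1C.[Br-:5]`, the forecaster thought of O1 attacking C8 from the back side, with Br5 leaving.

B: The change drawn is a substitution of halide by an aryloxide. What did it make of the nucleophile?

A: The forecaster judged the oxide a moderate nucleophile, delocalized into the pyridine ring and weakened by the ring nitrogen. That should raise the barrier compared with a simple alkoxide.

B: And what would pull the other way?

A: The forecaster argued that bromide would be a good leaving group. The forecaster reasoned that the vinyl group next to C8 should help the transition state through overlap of its pi system with the reacting carbon orbital. It guessed one figure for the barrier from these two sides.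

B: What would that imply for the two bonds that change most directly?

A: The forecaster expected a clearly exothermic step, since a carbon-oxygen bond would form and a much weaker base than the aryloxide would leave. The forecaster inferred an early transition state from that.

B: So what lengths did it have in mind?

A: The forecaster expected C8-Br5 to be stretched only modestly from its normal length. It expected O1-C8 to remain long, beyond its product value.

B: Now to the calculation. On what footing do its numbers stand?

A: OrbMol v2 (a neural network potential) produced both geometries and energies. Barriers count from the two partners' complex, as gas-phase electronic energy, save where noted.

B: How large is the barrier, then?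

A: The calculation finds a 12.2 kcal/mol barrier, and the blind guess of 11.0 kcal/mol for the barrier lay 1.2 kcal/mol too low. The barrier rests on a single starting conformer.

B: What about the bonds themselves?

A: GFN2-xTB yielded both the charges and the Wiberg bond orders. The calculation pairs O1-C8 with a bond order of 0.28 at the transition state with C8-Br5 with a bond order of 0.48. The bond from the ring carbon to the oxygen appears as C6-O1 with a bond order of 1.34.

B: Take C8-Br5 by its lengths.

A: The optimised structures have C8-Br5 of length 1.98 Å at the path's reactant end and C8-Br5 at 2.45 Å at the transition state. For this breaking bond, the forecast of 2.33 Å for C8-Br5 ended up 0.12 Å too short.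

B: Then O1-C8?

A: The calculation places O1-C8 at 1.44 Å in the path's last minimum beside O1-C8 of length 2.09 Å at the saddle point. The guess of 2.03 Å for O1-C8 was 0.06 Å too short. The potential imitates ωB97M-V/def2-TZVPD.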